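`Clc1ccccc1/[CH:3]=[CH:6]/[CH2:4][B:9]1OCCO1`

B9-C3 forms and B9-C4 breaks in this reaction as drawn: `Clc1ccccc1/[CH:3]=[CH:6]/[CH2:4][B:9]1OCCO1>>Clc1ccccc1[C@H:3]([CH:6]=[CH2:4])[B:9]1OCCO1`. As drawn, from left to right, this step is a 1,3-borotropic shift of an allylboron compound.

The reactant, `Clc1ccccc1/[CH:3]=[CH:6]/[CH2:4][B:9]1OCCO1`, is built around a chain of three carbons, C3, C6 and C4. C3 bears one hydrogen and an aromatic ring, and that ring carries a chlorine on the ring carbon adjacent to the one bonded to C3. C3 and C6 are joined by a double bond, and C6 also bears one hydrogen. As drawn, the aromatic ring and C4 stand trans across this double bond. C4 is a methylene carbon bonded to C6 and B9. B9 is the boron of a five-membered ring, which it shares with two oxygens and two methylene carbons. The boron is bonded to those two oxygens and to C4, and the molecule carries no formal charge.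

The bond made and the bond broken both lie at B9: the boron exchanges C4 for C3 as its carbon partner. Along the chain, C6-C3 drops to a single bond and C4-C6 rises to a double bond. The five-membered ring, its two boron-oxygen bonds, the aromatic ring and the chlorine stand outside the list of changing bonds.

In the product, `[CH2:4]=[CH:6][C@H:3]([B:9]1OCCO1)c1ccccc1Cl`, an isomer of the reactant, C3 bears hydrogen, the aromatic ring, C6 and B9, and it is drawn as a stereocentre of one defined configuration. C4 is now the terminal methylene carbon of a vinyl group.

Geometries from B3LYP-D3(BJ)/def2-SVP; on them electronic energies in the gas phase, barriers from the reactant at its lowest located minimum. At B3LYP-D3(BJ)/def2-SVP this step's barrier is 41.5 kcal/mol, at B3LYP-D3(BJ)/def2-TZVP 44.0 kcal/mol: a move by +2.5 kcal/mol. Eight of ten of the 49 steps of its class computed alike show a move between +1.6 kcal/mol and +2.6 kcal/mol, with a median of +2.2 kcal/mol: this step lies inside that span. For a next step of this class computed alike: add the class's median to the barrier at B3LYP-D3(BJ)/def2-SVP and allow for 0.6 kcal/mol: in eight of ten or more of these steps the sum lay that near the barrier at B3LYP-D3(BJ)/def2-TZVP. This step's own sum, 43.7 kcal/mol, misses its barrier at B3LYP-D3(BJ)/def2-TZVP by 0.3 kcal/mol: within the allowance; with nothing added the two barriers lie 2.5 kcal/mol apart; this step is itself among the 49 steps counted.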